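`C=[C:5]=[C:3](C)[NH:8][C:9](=O)O`

To the forecaster, the first thing the structures suggested was a migration: it pictured the carboxyl carbon C9 travelling from the nitrogen N8 across to C5. The reactant is `C=C=C(C)NC(=O)O` and the product is `[H]/N=C(\C)C(=C)C(=O)O`; with labels on the reacting atoms the step reads `C=[C:5]=[C:3](C)[NH:8][C:9](=O)O>>[H]/[N:8]=[C:3](\C)[C:5](=C)[C:9](=O)O`. As drawn, C3 bears the methyl group and the nitrogen N8, and it is joined to C5, the middle carbon of the three cumulated carbons. N8 carries the carboxyl group through C9. In the product, C9 is attached to C5, which keeps its methylene end, and N8 is doubly bonded to C3. The bond C9-C5 forms, and N8-C9 breaks. N8-C3 rises to a double bond, while C3-C5 drops to a single bond. The reacting atoms N8, C3, C5 and C9 make up a ring of four atoms at the transition state.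

The forecaster reasoned that a ring of four atoms with C9 bridging N8 and C5 would give poor overlap, and that this alone should cost energy. It thought that the groups would help somewhat. The forecaster judged C9 to be an electrophilic centre whose carbonyl could take up density during the transfer. It reasoned that the nitrogen lone pair would push density toward C5, so that C5 should be the nucleophilic end that captures C9. The methyl group on C3 was thought to steady the developing imine carbon. The forecaster concluded that none of these aids would remove the penalty of a four-centre acyl transfer, and that the barrier should be set accordingly. On the look of the transition state, the forecaster assumed an energy-releasing step passing through a bridged arrangement of symmetric appearance. It therefore expected a central transition state, with C9 hovering between its two partners and partly bonded to both. The breaking bond was expected to be clearly stretched, and the forming bond was expected to be still long.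

The geometry of the saddle point comes before any energy. At the start of the path the optimised structure has an N8-C9 distance of 1.40 Å at the reactant end of the path. The same bond then appears with an N8-C9 distance of 1.57 Å at the transition state. On this length, the forecast of 1.95 Å for N8-C9 came out 0.38 Å too long. The other partner of C9 is C5, and the calculation finds a C9-C5 distance of 2.14 Å, against a C9-C5 distance of 1.54 Å at the product end of the path. The blind forecast of 2.05 Å for C9-C5 at the transition state came out 0.09 Å too short, which counts as a hit.

Lengths say where the atoms are; how the bonding is shared out among them needs another measure. In what follows, by bond order is meant the Wiberg bond order in the IAO basis, by charge the IAO charge, at B3LYP-D3(BJ)/def2-SVP. The two bonds to the migrating carbon are C9-C5 with a bond order of 0.37 at the transition state and N8-C9 with a bond order of 0.74. The two bonds of the ring that only change their order are N8-C3 with a bond order of 1.56 and C3-C5 with a bond order of 1.18. The charges can be followed on the atoms at the two ends of the migration. C5 has a charge of -0.09 e on C5 at the reactant end of the path and a charge of -0.28 e on C5 at the transition state. N8 has a charge of -0.34 e on N8 at the reactant end of the path and a charge of -0.25 e on N8 at the transition state.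

What remains of the geometry question is the place of the saddle point along the path. In the calculation, along the path the bonds change in one stage. Counted over both bonds to C9, the two forming and breaking bonds have made 35% of their change in bond order on average at the transition state. Regarding that place, the blind forecast that the transition state would be central does not hold: the transition state is early.

The energies come next, and a convention is needed for them: energies are given in electronic energy at ωB97M-V/def2-TZVP//B3LYP-D3(BJ)/def2-SVP in the gas phase, unless something else is named, and a barrier is counted from the minimum at the reactant end of the path. Between its two ends the step has a reaction energy in electronic energy between the minima at the two ends of the path at ωB97M-V/def2-TZVP//B3LYP-D3(BJ)/def2-SVP in the gas phase that comes to -17.4 kcal/mol. Passing through the ring of four atoms requires a 53.3 kcal/mol barrier in electronic energy above the minimum at the reactant end of the path at ωB97M-V/def2-TZVP//B3LYP-D3(BJ)/def2-SVP in the gas phase. As to the height of that climb, the blind forecast of 33.0 kcal/mol for the barrier in electronic energy above the minimum at the reactant end of the path at ωB97M-V/def2-TZVP//B3LYP-D3(BJ)/def2-SVP in the gas phase came out 20.3 kcal/mol too low.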